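Start with what is drawn. The reactant `C[O:8][C:3](=[O:4])/[C:7](N)=[CH:1]\C` is a methyl ester whose acyl carbon C3 carries the carbonyl oxygen O4 and the methoxy oxygen O8. C3 is bonded to C7, which bears an amino group and is doubly bonded to C1. C1 carries a methyl group and one hydrogen. In the product `C[O:8][C@H:1](C)[C:7](N)=[C:3]=[O:4]` the methoxy group sits on C1, and C7, C3 and O4 stand in a row of two double bonds. So the methoxy oxygen moves from one end of a three-carbon chain to the other. C1-O8 forms and C3-O8 breaks. C7-C1 drops to a single bond, and C3-C7 rises to a double bond. The reacting atoms O8, C3, C7 and C1 form a ring of four atoms at the transition state.

What would one guess from the structures alone? The forecaster reasoned that the oxygen could reach C1 while still partly held by C3, so it expected one passage over one transition state with nothing hidden in between. The forecaster thought the old bond to C3 would loosen ahead of the new one, because the acyl carbon should be stabilised as that bond stretches, and that the new bond to C1 would close only near the end. The forecaster judged the product to be less stable than the conjugated ester, so it expected a late transition state. For the barrier it expected the range usual for four-centre shifts of this kind, and it thought the amino group would bring it down somewhat.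

Now the path itself, from the ester end to the other. Two conventions come in here. On the energies, what follows is electronic energy at B3LYP-D3(BJ)/def2-SVP in the gas phase wherever nothing else is named, with each barrier counted from the minimum at the reactant end of the path. On the bonds, the bond orders are of Wiberg's kind, in the IAO basis.

The place to look is O8, held between its two carbons. In the middle of the journey, 50% into the stretch of the path in which the bonds change, the electronic energy at B3LYP-D3(BJ)/def2-SVP in the gas phase stands at 70.0 kcal/mol above the minimum at the reactant end of the path; C1-O8 is 1.96 Å long (bond order 0.38), C3-O8 is 1.61 Å long (0.65). Where does the top lie from here? The calculation says that the transition state lies at 53% of the stretch of the path in which the bonds change. On that placement, the blind forecast that the transition state would be late does not hold: judged by how far the bond changes have come, the transition state is central.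

Next, the timing of the two bonds to oxygen. According to the calculation, C1-O8 is half changed at 54% of the stretch of the path in which the bonds change, and C3-O8 is half changed at 57% of that stretch. On the sequence, the blind forecast that C3-O8 would change before C1-O8 along the path does not hold: along the path C1-O8 and C3-O8 change together.

Beyond the top the thing to watch is again O8 and its two distances. Further on, 76% into the stretch of the path in which the bonds change, the electronic energy at B3LYP-D3(BJ)/def2-SVP in the gas phase stands at 52.0 kcal/mol above the minimum at the reactant end of the path; C1-O8 is 1.52 Å long (bond order 0.84), C3-O8 is 1.86 Å long (0.30). On the make-up of the path, the blind forecast that the path would run in one stage holds: the path has a single stage.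

That leaves the height of the climb, which is what a chemist planning to use such a shift would ask about. The calculation gives a barrier of 70.5 kcal/mol in electronic energy above the minimum at the reactant end of the path at B3LYP-D3(BJ)/def2-SVP in the gas phase. A second treatment on the same geometries gives a barrier of 71.1 kcal/mol in electronic energy above the minimum at the reactant end of the path at ωB97M-V/def2-TZVP//B3LYP-D3(BJ)/def2-SVP in the gas phase. On the height, the blind forecast of 47.0 kcal/mol for the barrier in electronic energy above the minimum at the reactant end of the path at B3LYP-D3(BJ)/def2-SVP in the gas phase came out 23.5 kcal/mol too low.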